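`C/[N:6]=[CH:1]/[C:9](C)=[CH:5]\[O:4][SiH:2](C)C>>C[N:6](/[CH:1]=[C:9](/C)[CH:5]=[O:4])[SiH:2](C)C`

`CCC(=O)[C:9](/[CH:1]=[N:6]/C)=[CH:5]/[O:4][SiH:2](C)C>>CCC(=O)/[C:9](=[CH:1]/[N:6](C)[SiH:2](C)C)[CH:5]=[O:4]`

The two reactions shown share their class: either one, taken from left to right as drawn, is a 1,5-shift of a silyl group from oxygen to nitrogen.

The methyl member and the propanoyl member share one five-atom chain, N6, C1, C9, C5, O4, and one dimethylsilyl group on it. On each left-hand side that chain is an imine at one end, with N6 double-bonded to C1, and a silyl enol ether at the other, with Si2 on O4 and C5 double-bonded to C9. On each right-hand side Si2 stands on N6, and C5 with O4 is an aldehyde. The new bond is N6-Si2; O4-Si2 is lost. C5-O4 rises to a double bond. N6-C1 drops to a single bond. C9-C5 drops to a single bond. C1-C9, single on the left, is drawn double on the right.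

The one group that differs is the one on C9: a methyl group in the methyl member, a propanoyl group in the propanoyl member. On both sides of either reaction that group is bonded directly to C9, the middle atom of the chain, and so it sits on an atom whose bonds change. Si2 stands three bonds from C9 on the left, through C5 and O4, and three bonds from C9 on the right, through C1 and N6.

In the solvent model no structure is relaxed again: reactants and products stand as optimised in the gas phase; two reaction energies within 1.0 kcal/mol of each other are too close to call; otherwise the more negative one is named as the lower; neither the kind of energy nor the level changes: each number is an electronic reaction energy at B3LYP-D3(BJ)/def2-SVP; a reaction energy is, for both members, the difference between the reactant and the product, each at its lowest located minimum, left-hand side subtracted from right-hand side.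

Taken in the gas phase, the reaction energy is 0.9 kcal/mol in the methyl member's case and -2.8 kcal/mol in the propanoyl member's; the difference comes to 3.7 kcal/mol, and the lower value belongs to the propanoyl member.

In a conductor-like polarizable continuum model of toluene, 1.4 kcal/mol is computed as the reaction energy of the methyl member, -3.7 kcal/mol as that of the propanoyl member, so that the propanoyl member lies 5.1 kcal/mol lower.

Run the propanoyl member's reaction forwards and the methyl member's backwards, on paper: the energy of that exchange is the propanoyl member's reaction energy less the methyl member's.

The methyl member's reaction energy shifts by +0.5 kcal/mol between the gas phase and the conductor-like model of toluene; the propanoyl member's shifts by -0.9 kcal/mol; the difference between the two changes by 1.4 kcal/mol, from -3.7 kcal/mol to -5.1 kcal/mol.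

For 32 pairs from 35 reactions of the class, 0.3 kcal/mol is the median size of a difference's change, 0.6 kcal/mol that of a reaction energy's shift; in eight pairs out of ten the change is 0.6 kcal/mol or less; of 20 pairs with a lower member in the gas phase, that member is still the lower in the conductor-like model of toluene in 19, the other one in none, and the call is too close in 1; that count includes this pair.

Given a further pair from this class, the difference in the gas phase serves as the estimate in the conductor-like model of toluene, to within 0.6 kcal/mol eight times out of ten; the ranking is kept in 19 of 20 ranked pairs; the 0.3 kcal/mol of a difference compares with 0.6 kcal/mol for a reaction energy on its own: at least double; the counts compare one setting with the other and give no verdict on the continuum model.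

The rule, applied to this pair, misses by 1.4 kcal/mol, outside the 0.6 kcal/mol allowed; the propanoyl member stays the lower member, in the gas phase and in the conductor-like model of toluene.

How often such an estimate holds was counted on some computed cases of the class; for further cases it may hold less often.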